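Question: for the addition of `C=CC` to `N#CO`, describe the step from its structures and state how high its barrier is at each level of theory applied to it.

Answer. Begin with the groups on the reacting atoms. In `C[CH:9]=[CH2:6]` the alkene carbon C9 bears a methyl group and a hydrogen, while C6 is an unsubstituted methylene end. In `O[C:2]#[N:4]` the carbon C2 carries a hydroxyl group and is joined to the terminal nitrogen N4 by a triple bond. The product `C[CH:9]1[C:2](O)=[N:4][CH2:6]1` is a ring of four members as drawn, holding C9, C2, N4 and C6, with the methyl group still on C9 and the hydroxyl group still on C2.

From this the bond changes can be read off. C9-C2 forms, joining the substituted alkene carbon to the hydroxyl-bearing carbon. C6-N4 forms, joining the methylene end to the nitrogen. C9-C6 drops to a single bond. The triple bond between carbon and nitrogen is drawn as a double bond in the product. Two bonds form and none breaks outright. At the saddle point the reacting atoms form a ring of four atoms.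

The open questions are these. How high is the barrier at the level that located the structures? What does each further level give as a single-point energy on those same optimised structures, and how large is each shift against the starting level?

A convention comes before any energy: unless something else is named, an energy here is an electronic energy at B3LYP-D3(BJ)/def2-SVP in the gas phase, and a barrier is counted from the separated molecules. For the climb from the two partners to the saddle point the calculation returns a 43.6 kcal/mol barrier in electronic energy above the separated molecules at B3LYP-D3(BJ)/def2-SVP in the gas phase.

Take next the level whose name differs from that one only by the missing correction term; it yields a 47.4 kcal/mol barrier in electronic energy above the separated molecules at B3LYP/def2-SVP//B3LYP-D3(BJ)/def2-SVP in the gas phase. As for the shift, in electronic energy in the gas phase, the change from B3LYP-D3(BJ)/def2-SVP to B3LYP/def2-SVP//B3LYP-D3(BJ)/def2-SVP raises the barrier, counted from the separated molecules, by 3.8 kcal/mol.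

Now the two levels that use the triple-zeta basis set. One of them assigns this saddle point a 44.3 kcal/mol barrier in electronic energy above the separated molecules at M06-2X/def2-TZVP//B3LYP-D3(BJ)/def2-SVP in the gas phase. Set against the starting value, in electronic energy in the gas phase, the change from B3LYP-D3(BJ)/def2-SVP to M06-2X/def2-TZVP//B3LYP-D3(BJ)/def2-SVP moves the barrier, counted from the separated molecules, by 0.6 kcal/mol, which counts as about the same.

The remaining level provides a 42.9 kcal/mol barrier in electronic energy above the separated molecules at ωB97M-V/def2-TZVP//B3LYP-D3(BJ)/def2-SVP in the gas phase. For this final entry, in electronic energy in the gas phase, the change from B3LYP-D3(BJ)/def2-SVP to ωB97M-V/def2-TZVP//B3LYP-D3(BJ)/def2-SVP moves the barrier, counted from the separated molecules, by 0.7 kcal/mol, which counts as about the same.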